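How much of this step can one work out from the structures alone, and how close does that come to the calculation?

Let us begin with what the forecaster could see, and what it could not. It had the structures, the bonds that change and the question; it had no energy, no length and no other number from the calculation. The reaction in front of it is this: `CCC[CH2:5][OH:7].C/[N:4]=[CH:1]/CC(F)F>>CCC[CH:5]=[O:7].C[NH:4][CH2:1]CC(F)F`.

As drawn, from left to right, this step is an uncatalysed transfer of two hydrogens from an alcohol to an imine.

Partner A is `CCC[CH2:5][OH:7]`, which bears C5, O7, H7 and H5, and partner B is `C/[N:4]=[CH:1]/CC(F)F`, which bears C1 and N4.

Take a moment to read the drawing with me. In partner A, C5 carries O7, a propyl chain and H5, and O7 carries H7. In partner B, N4 carries a methyl group and is doubly bonded to C1, and C1 carries the difluoroethyl group. Across the step, H5-C5 breaks and H5-C1 forms, while O7-H7 breaks and H7-N4 forms. C5-O7 rises to a double bond, and C1-N4 drops to a single bond. So two bonds form and two break, and each partner ends as a new molecule.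

Now follow the forecaster's reasoning. It reasoned that a double transfer with no metal or acid to polarise the partners would be costly. It thought that H5 would have to leave a saturated carbon and arrive at a carbon with only a moderately polarised double bond to nitrogen. The forecaster judged that the fluorines would make C1 slightly more electrophilic and that the propyl chain would ease the departure of H5 a little. It reasoned that the heteroatoms at both ends would trim the cost somewhat, and it guessed a figure for the barrier on those grounds of its own. For the geometry, the forecaster expected O7-H7 to be stretched at the transition state but still unbroken. It expected H5 to stand between C5 and C1, still on its way across. The forecaster assumed a reaction close to thermoneutral, so it expected a transition state near the middle of the path.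

Let us turn to the calculation, and to the energy of the step. Here the level is ωB97M-V/def2-TZVP//B3LYP-D3(BJ)/def2-SVP in the gas phase, energies are told in electronic energy and a barrier is measured from the separated molecules, save where something else is named. The calculation gives a barrier that comes to 28.4 kcal/mol above the separated molecules, in electronic energy at ωB97M-V/def2-TZVP//B3LYP-D3(BJ)/def2-SVP in the gas phase. The blind forecast of 37.0 kcal/mol for the barrier in electronic energy above the separated molecules at ωB97M-V/def2-TZVP//B3LYP-D3(BJ)/def2-SVP in the gas phase came out 8.6 kcal/mol too high. For the step as a whole there is a reaction energy of -6.5 kcal/mol between the separate, relaxed molecules of the two sides, in electronic energy at ωB97M-V/def2-TZVP//B3LYP-D3(BJ)/def2-SVP in the gas phase.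

Next come the geometries, and we can start with the hydroxyl hydrogen. Partner A begins with an O7-H7 distance of 0.98 Å at the reactant end of the path, and the optimised transition state has an O7-H7 distance of 1.34 Å at the transition state. The forecast of 1.15 Å for O7-H7 came out 0.19 Å too short. The same hydrogen shows an H7-N4 distance of 1.16 Å, and the path ends with an H7-N4 distance of 1.02 Å at the product end of the path.

Now look at the other hydrogen, H5. On the side it leaves, the path opens with an H5-C5 distance of 1.11 Å at the reactant end of the path, and the transition state has an H5-C5 distance of 1.28 Å at the transition state. On the side it goes to, the path closes with an H5-C1 distance of 1.12 Å at the product end of the path, and the transition state has an H5-C1 distance of 1.53 Å at the transition state. The forecast of 1.40 Å for H5-C1 came out 0.13 Å too short.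

Lengths alone leave open how the bonding is shared, so we need one more tool. The charges are IAO charges and the bond orders are of Wiberg's kind, in the IAO basis, at B3LYP-D3(BJ)/def2-SVP. Around the two hydrogens, the bond order of H5-C5 at the transition state, 0.59, is larger than that of O7-H7, 0.31, and the bond order of H5-C1 at the transition state, 0.33, is smaller than that of H7-N4, 0.58. The two bonds between heavy atoms carry a bond order of 1.29 for C5-O7 at the transition state and a bond order of 1.42 for C1-N4.

What of the charges on the travelling hydrogens? The calculation has H7 with a charge of 0.32 e at the reactant end of the path and H7 with a charge of 0.27 e at the transition state. For the other hydrogen it has H5 with a charge of 0.08 e at the reactant end of the path and H5 with a charge of 0.06 e at the transition state. Over each whole molecule, the computed values are a net charge of -0.01 e on partner A at the transition state and a net charge of 0.01 e on partner B at the transition state.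

Last comes the question of how far each bond has come. O7-H7 has made 61% of its change in bond order at the transition state, and H7-N4 has made 60% of its change in bond order. H5-C5 has made 38% of its change in bond order, and H5-C1 has made 35% of its change in bond order. At the transition state, O7-H7 and H7-N4 are about equally far along, and H5-C5 and H5-C1 are about equally far along at the transition state. On average the four forming and breaking bonds stand at 49% of their change in bond order at the transition state, with a synchronicity of 0.83 at the transition state. The path runs in one stage. The blind forecast that the transition state would be central holds: this is a central transition state.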